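`COC(=O)C[N+:8](=[CH2:3])[O-:9].COC[N:2]=[CH2:1]`

Let us start with what has to be made and what has to be broken. C3-N2 forms and O9-C1 forms: those are the two new bonds. C3-N8 drops to a single bond, and N2-C1 drops to a single bond. N8-O9 is drawn single on both sides. The whole step, as we draw it on the board, is `COC(=O)C[N+:8](=[CH2:3])[O-:9].COC[N:2]=[CH2:1]>>COC[N:2]1[CH2:3][N:8](CC(=O)OC)[O:9][CH2:1]1`.

On the left we have the nitrone `[CH2:3]=[N+:8]([O-:9])CC(=O)OC`. Its N8 carries the oxygen O9, the methylene carbon C3 and a short chain that ends in the ester group, with a formal plus charge on N8 and a formal minus charge on O9. Beside it sits the imine `[CH2:1]=[N:2]COC`, where the methylene carbon C1 is doubly bonded to N2 and N2 carries the methoxymethyl group. On the right stands `COC[N:2]1[CH2:1][O:9][N:8](CC(=O)OC)[CH2:3]1`, which holds a ring of five atoms. Walking round that ring, we meet N2, C3, N8, O9, C1 and then N2 again.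

The step drawn here, read from left to right, is a 1,3-dipolar cycloaddition of a nitrone to an imine.

The transition state we are looking at has the endo shape: the methoxymethyl group on N2 points to the side of N8, the middle atom of the dipole. What we want to know is where that transition state lies along the path, how far the new bonds have come there, and how high it stands.

We need two conventions before we set off. Unless something else is named, barriers are counted from the complex of the two partners and given in electronic energy, in the gas phase, at B3LYP-D3(BJ)/def2-SVP. The bond orders are of Wiberg's kind, in the IAO basis. Along the path the bonds change in one stage.

Where does the transition state lie? 51% of the stretch of the path in which the bonds change lies before the transition state.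

And how far has the making of the new bonds come there? At the transition state the two forming bonds stand, on average, at 41% of their change in bond order; under 40% counts as early and over 60% as late, so it is central; the per cent of the stretch measures something else, the place on the way.

Let us put our fingers on C3-N2 and O9-C1 at the top of the climb. The point at 51% of the stretch of the path in which the bonds change has an electronic energy at B3LYP-D3(BJ)/def2-SVP in the gas phase of 12.3 kcal/mol above the complex of the two partners, with 1.97 Å for C3-N2 (bond order 0.44), 2.07 Å for O9-C1 (0.38).

How high is that climb? The calculation gives a barrier that comes to 12.3 kcal/mol above the complex of the two partners, in electronic energy at B3LYP-D3(BJ)/def2-SVP in the gas phase. Beside it stands a barrier that comes to 13.0 kcal/mol above the complex of the two partners, in electronic energy at ωB97M-V/def2-TZVP//B3LYP-D3(BJ)/def2-SVP in the gas phase.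

Now we go down the other side, with our eyes on the same two atom pairs, C3-N2 and O9-C1. The point at 97% of the stretch of the path in which the bonds change has an electronic energy at B3LYP-D3(BJ)/def2-SVP in the gas phase of 9.8 kcal/mol below the complex of the two partners, with 1.48 Å for C3-N2 (bond order 0.95), 1.57 Å for O9-C1 (0.83). At 97% of that stretch the path is not yet at its end: the energy there lies 9.2 kcal/mol above the minimum at the product end of the path. The computed step has a reaction energy of -19.0 kcal/mol between the minima at the two ends of the path, in electronic energy at B3LYP-D3(BJ)/def2-SVP in the gas phase.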